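`[H]/N=[CH:8]/[C:9](C)(C)[CH:2]=O`

Two bonds have to break and one has to form. C9-C2 breaks, which frees the aldehyde carbon from the quaternary carbon. C8-H8 breaks as well, and C2-H8 forms, which places the imine hydrogen on the departing carbonyl carbon. C9-C8 rises to a double bond. The reactant `[H]/N=[CH:8]/[C:9](C)(C)[CH:2]=O` carries both the imine carbon C8 and the aldehyde carbon C2 on C9, which also bears two methyl groups. The products are `C[C:9](C)=[C:8]=N`, in which C8 is doubly bonded on both sides, and `O=[CH2:2]`.

At the saddle point the reacting atoms C2, H8, C8 and C9 form a ring of four atoms. The saddle point and the minima on both sides of it were optimised at B3LYP-D3(BJ)/def2-SVP in the gas phase; every other level treated below is a single point on those geometries.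

Two questions are open. How high is the barrier of this fragmentation, and how far does the number differ between the levels applied to it? A convention is needed for what comes next: unless something else is named, an energy here is an electronic energy at B3LYP-D3(BJ)/def2-SVP in the gas phase, and a barrier is counted from the minimum at the reactant end of the path. For the geometry's own level the calculation gives a barrier in electronic energy above the minimum at the reactant end of the path at B3LYP-D3(BJ)/def2-SVP in the gas phase that comes to 72.5 kcal/mol. The two ends of the path are separated by a 30.0 kcal/mol reaction energy in electronic energy between the minima at the two ends of the path at B3LYP-D3(BJ)/def2-SVP in the gas phase.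

The same method taken without its correction term comes next, and it yields a barrier in electronic energy above the minimum at the reactant end of the path at B3LYP/def2-SVP//B3LYP-D3(BJ)/def2-SVP in the gas phase that comes to 72.1 kcal/mol. As for the shift, in electronic energy in the gas phase, the change from B3LYP-D3(BJ)/def2-SVP to B3LYP/def2-SVP//B3LYP-D3(BJ)/def2-SVP moves the barrier, counted from the minimum at the reactant end of the path, by 0.4 kcal/mol, which counts as about the same. The accompanying quantity for the whole step is a 28.9 kcal/mol reaction energy in electronic energy between the minima at the two ends of the path at B3LYP/def2-SVP//B3LYP-D3(BJ)/def2-SVP in the gas phase.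

The two remaining levels share a basis set. One of them returns a barrier in electronic energy above the minimum at the reactant end of the path at M06-2X/def2-TZVP//B3LYP-D3(BJ)/def2-SVP in the gas phase that comes to 76.0 kcal/mol. Set against the starting value, in electronic energy in the gas phase, the change from B3LYP-D3(BJ)/def2-SVP to M06-2X/def2-TZVP//B3LYP-D3(BJ)/def2-SVP raises the barrier, counted from the minimum at the reactant end of the path, by 3.5 kcal/mol. Between the end points the computed figure is a 30.1 kcal/mol reaction energy in electronic energy between the minima at the two ends of the path at M06-2X/def2-TZVP//B3LYP-D3(BJ)/def2-SVP in the gas phase.

For the other level of this pair the result is a barrier in electronic energy above the minimum at the reactant end of the path at ωB97M-V/def2-TZVP//B3LYP-D3(BJ)/def2-SVP in the gas phase that comes to 76.7 kcal/mol. Here in electronic energy in the gas phase, the change from B3LYP-D3(BJ)/def2-SVP to ωB97M-V/def2-TZVP//B3LYP-D3(BJ)/def2-SVP raises the barrier, counted from the minimum at the reactant end of the path, by 4.2 kcal/mol. The step as a whole comes out with a 32.0 kcal/mol reaction energy in electronic energy between the minima at the two ends of the path at ωB97M-V/def2-TZVP//B3LYP-D3(BJ)/def2-SVP in the gas phase.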